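What does "the barrier" of the step `CC[N:8]=[N+:3]=[N-:2].C[C:1]#[C:7]c1ccccn1>>CC[n:8]1[n:3][n:2][c:1](C)[c:7]1-c1ccccn1` mean, given that one saddle point can be quoted as several different numbers?

Two bonds form, N8-C7 and N2-C1, and no bond is drawn as breaking; N3-N2 and C7-C1 both remain in the product ring. N8 carries the ethyl group and N2 is the terminal nitrogen of the azide, while C7 carries the pyridine ring and C1 the methyl group. The product holds a five-membered ring of three nitrogen atoms and two carbon atoms. The step drawn here, read from left to right, is a 1,3-dipolar cycloaddition of an azide to an alkyne.

How high does the saddle point lie, in which kind of energy, and measured from which starting point? Each of these has to be named before a figure means anything. Unless something else is named, an energy here is an electronic energy at ωB97M-V/def2-TZVP on geometries from B3LYP-D3(BJ)/def2-SVP in the gas phase, and a barrier is counted from the separated molecules. For this step the calculation gives a barrier in electronic energy above the separated molecules at ωB97M-V/def2-TZVP//B3LYP-D3(BJ)/def2-SVP in the gas phase that comes to 18.4 kcal/mol.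

What happens as the energy kind is widened step by step? With zero-point energy included, the step has a barrier in electronic energy with zero-point energy above the separated molecules at ωB97M-V/def2-TZVP//B3LYP-D3(BJ)/def2-SVP in the gas phase that comes to 19.3 kcal/mol. Enthalpy comes next, with a barrier in enthalpy above the separated molecules at ωB97M-V/def2-TZVP//B3LYP-D3(BJ)/def2-SVP in the gas phase that comes to 18.8 kcal/mol.

The free energy of activation is the free energy of the saddle point minus that of the starting state, taken at a stated temperature and standard state. For this step the figure is a barrier in free energy (harmonic, 1 atm) above the separated molecules at ωB97M-V/def2-TZVP//B3LYP-D3(BJ)/def2-SVP in the gas phase that comes to 32.5 kcal/mol. Going from electronic energy to free energy (harmonic, 1 atm) at B3LYP-D3(BJ)/def2-SVP in the gas phase raises the barrier, counted from the separated molecules, by 14.1 kcal/mol.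

Two choices inside the free energy remain open, the treatment of the low modes and the standard state. The low modes come first, and their new treatment brings a barrier in free energy (low modes after Grimme, 1 atm) above the separated molecules at ωB97M-V/def2-TZVP//B3LYP-D3(BJ)/def2-SVP in the gas phase that comes to 32.8 kcal/mol. The standard state comes next, and the harmonic treatment then has a barrier in free energy (harmonic, 1 M) above the separated molecules at ωB97M-V/def2-TZVP//B3LYP-D3(BJ)/def2-SVP in the gas phase that comes to 30.6 kcal/mol. With both choices made, the step stands at a barrier in free energy (low modes after Grimme, 1 M) above the separated molecules at ωB97M-V/def2-TZVP//B3LYP-D3(BJ)/def2-SVP in the gas phase that comes to 30.9 kcal/mol.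

From where else can the count begin? For a second starting point, the calculation places a barrier in electronic energy above the complex of the two partners at ωB97M-V/def2-TZVP//B3LYP-D3(BJ)/def2-SVP in the gas phase that comes to 24.1 kcal/mol. The free energy from the same complex comes out as a barrier in free energy (low modes after Grimme, 1 M) above the complex of the two partners at ωB97M-V/def2-TZVP//B3LYP-D3(BJ)/def2-SVP in the gas phase that comes to 25.6 kcal/mol. The saddle point is the same in each count; the reference state is what changes.

How far apart do the two zeros lie? Counted from the complex of the two partners the barrier in electronic energy at B3LYP-D3(BJ)/def2-SVP in the gas phase is 8.3 kcal/mol higher than counted from the separated molecules. The depth of the complex is no sharp number here: in a double-zeta basis close partners borrow each other's basis functions, and that lowers both the complex and the transition state by a few kcal/mol against the separated molecules.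

What lies at the far end of the path, beyond the saddle point? The step has a reaction energy of -68.7 kcal/mol in electronic energy between the minima at the two ends of the path at B3LYP-D3(BJ)/def2-SVP in the gas phase. The calculation ends on a reaction energy of -71.0 kcal/mol in electronic energy between the minima at the two ends of the path at ωB97M-V/def2-TZVP//B3LYP-D3(BJ)/def2-SVP in the gas phase.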